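Question: for the fragmentation `C[C:2]#[C:8][CH2:6][CH2:7]C>>C[C-:2]=[C:8]=[CH+:6].C[CH3:7]`, what does a reader of the bare structures foresee for the barrier, for the two bonds to H6 and for the position of the transition state, and what does the calculation return on each point?

The forecaster thought of the reverse reaction on seeing the structures. It reasoned that the step read backwards would be the insertion of a singlet carbene centre at C6 into a carbon-hydrogen bond of ethane. The forecaster judged that such an insertion should need almost no activation once the two fragments approach. The forecaster concluded that the forward barrier should be the whole energy cost of the fragmentation plus a small increment. To estimate that cost the forecaster argued that two sigma bonds would be given up against one new bond to hydrogen. It thought that conjugation of C6 with the neighbouring triple bond would return some of the deficit, and that the methyl group on C2 would help as well. The forecaster expected the remaining deficit to make the barrier a very demanding one. On geometry the forecaster inferred that a nearly barrierless reverse step should place the saddle point close to the fragments. It pictured H6 as bound more to C7 than to C6, and it expected the bond to C7 to be the tighter of the two. The transition state was therefore expected to be late.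

Now the structures as drawn. The reactant `C[C:2]#[C:8][CH2:6][CH2:7]C` carries H6 on C6, the carbon next to the alkyne carbon C8, and C6 is joined to the methylene carbon C7 of the ethyl end. In the products `C[C-:2]=[C:8]=[CH+:6]` and `C[CH3:7]`, the former H6 sits on C7. Thus C7-H6 forms, while C6-H6 breaks and C7-C6 breaks. The atoms C6, C7 and H6 make up a three-membered ring at the saddle point, and the alkyne carbons lie outside that ring.

Geometry comes next, starting with the hydrogen in transit. In the reactant minimum the optimised structure has C6-H6 at 1.11 Å at the reactant end of the path, and the carbon skeleton there shows C7-C6 at 1.54 Å. At the saddle point the new contact appears as C7-H6 at 1.23 Å at the transition state. On that length, the forecast of 1.28 Å for C7-H6 was 0.05 Å too long, which counts as a hit. The bond that H6 is leaving stands as C6-H6 at 1.37 Å. The forecast of 1.40 Å for C6-H6 was 0.03 Å too long, which counts as a hit. The carbon-carbon separation in the ring is found as C7-C6 at 2.42 Å. The vibration that carries the system over the saddle point has a single imaginary frequency of 398i cm-1, and within it C6-H6 makes up 55% of the stretching of the three forming and breaking bonds in the imaginary mode.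

How far have the bonds come? A convention is needed for that: charges are IAO charges and bond orders are Wiberg bond orders in the IAO basis, at B3LYP-D3(BJ)/def2-SVP. The ring at the saddle point contains C7-H6 with a bond order of 0.56 at the transition state and C6-H6 with a bond order of 0.39. Its third edge is C7-C6 with a bond order of 0.32. Outside the ring the computed structure has C6-C8 with a bond order of 1.38 and C8-C2 with a bond order of 2.47. Expressed as progress, the three forming and breaking bonds have made 63% of their change in bond order on average. Regarding the place of the saddle point along the path, the blind forecast that the transition state would be late holds: the transition state is late. As to the course of the path, the path runs in one stage.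

Finally the energies, for which one convention applies: unless something else is named, an energy here is an electronic energy at ωB97M-V/def2-TZVP on geometries from B3LYP-D3(BJ)/def2-SVP in the gas phase, and a barrier is counted from the minimum at the reactant end of the path. The two ends of the path are separated by an 86.3 kcal/mol reaction energy in electronic energy between the minima at the two ends of the path at ωB97M-V/def2-TZVP//B3LYP-D3(BJ)/def2-SVP in the gas phase. Two other functionals serve as a cross-check on the climb. One of them yields a barrier of 86.8 kcal/mol in electronic energy above the minimum at the reactant end of the path at B3LYP-D3(BJ)/def2-SVP in the gas phase. The other yields a barrier of 93.0 kcal/mol in electronic energy above the minimum at the reactant end of the path at M06-2X/def2-TZVP//B3LYP-D3(BJ)/def2-SVP in the gas phase. The reference value for the answer is a barrier of 92.0 kcal/mol in electronic energy above the minimum at the reactant end of the path at ωB97M-V/def2-TZVP//B3LYP-D3(BJ)/def2-SVP in the gas phase. For this quantity, the blind forecast of 88.0 kcal/mol for the barrier in electronic energy above the minimum at the reactant end of the path at ωB97M-V/def2-TZVP//B3LYP-D3(BJ)/def2-SVP in the gas phase was 4.0 kcal/mol too low.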